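`COC(=O)Oc1cc[c:8]([N:6]=[N+:2]=[N-:9])[n:4]c1`

Look with me at one position: the ring carbon that stands opposite C8 on a pyridine ring. Twelve groups are tried there: methoxycarbonyloxy, oxazol-2-yl, tert-butyl, methoxymethyl, ethoxycarbonyl, cyclobutyl, acetoxymethyl, 3-fluorophenyl, ethoxy, isopropoxy, methyl and isobutyl. Take the methoxycarbonyloxy member as your model: `COC(=O)Oc1cc[c:8]([N:6]=[N+:2]=[N-:9])[n:4]c1>>COC(=O)Oc1cc[c:8]2[n:6][n:2][n:9][n:4]2c1`.

What do all twelve share? C8 carries an azide, the chain N6, N2, N9, and the ring nitrogen N4 stands right next to C8. What has to happen? The end of the chain, N9, has to bond to the ring nitrogen. N4-N9 is the new bond, it forms in every member, and nothing breaks as drawn. The product `COC(=O)Oc1ccc2nnnn2c1` carries a new five-membered ring of four nitrogens and one carbon, fused to the six-membered ring.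

Where does the variation sit, then? Count round the ring. The substituted carbon is three ring bonds from C8, whichever way you go, and two ring bonds from N4. The varied group itself holds none of the reacting atoms.

You can sort the groups by the atom that ties them to the ring. Three bind through oxygen: methoxycarbonyloxy, ethoxy and isopropoxy, as in `CCOc1ccc(N=[N+]=[N-])nc1`. Six bind through a saturated carbon: methyl, tert-butyl, cyclobutyl, isobutyl, methoxymethyl and acetoxymethyl, as in `Cc1ccc(N=[N+]=[N-])nc1`. Two bind through a carbon of a second ring: oxazol-2-yl and 3-fluorophenyl. One binds through a carbonyl carbon: ethoxycarbonyl.

So how high is the barrier, and does it change from group to group? You need the convention for the energies now: energies are given in electronic energy at ωB97M-V/def2-TZVP//B3LYP-D3(BJ)/def2-SVP in the gas phase, unless something else is named, and a barrier is counted from the reactant at its lowest located minimum.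

Let us go through the groups in pairs. Set an oxygen-bound group beside a ring-bound one: the barrier in electronic energy above the reactant at its lowest located minimum at ωB97M-V/def2-TZVP//B3LYP-D3(BJ)/def2-SVP in the gas phase for the methoxycarbonyloxy member, 20.6 kcal/mol, and that for the oxazol-2-yl member, 20.2 kcal/mol, are about the same. Now two groups on saturated carbon: the barrier in electronic energy above the reactant at its lowest located minimum at ωB97M-V/def2-TZVP//B3LYP-D3(BJ)/def2-SVP in the gas phase for the tert-butyl member, 19.6 kcal/mol, and that for the methoxymethyl member, 19.9 kcal/mol, are about the same. Next, the carbonyl-bound group meets the saturated ring: the barrier in electronic energy above the reactant at its lowest located minimum at ωB97M-V/def2-TZVP//B3LYP-D3(BJ)/def2-SVP in the gas phase for the ethoxycarbonyl member, 20.1 kcal/mol, and that for the cyclobutyl member, 19.9 kcal/mol, are about the same. The acetoxymethyl group and the fluorinated ring make the next pair: the barrier in electronic energy above the reactant at its lowest located minimum at ωB97M-V/def2-TZVP//B3LYP-D3(BJ)/def2-SVP in the gas phase for the acetoxymethyl member, 20.2 kcal/mol, and that for the 3-fluorophenyl member, 20.2 kcal/mol, are about the same. What about two oxygen-bound groups that differ by one carbon? Here the barrier in electronic energy above the reactant at its lowest located minimum at ωB97M-V/def2-TZVP//B3LYP-D3(BJ)/def2-SVP in the gas phase for the ethoxy member, 21.4 kcal/mol, is higher than that for the isopropoxy member, 20.1 kcal/mol. The remaining pair holds two open-chain groups on saturated carbon: the barrier in electronic energy above the reactant at its lowest located minimum at ωB97M-V/def2-TZVP//B3LYP-D3(BJ)/def2-SVP in the gas phase for the methyl member, 19.9 kcal/mol, and that for the isobutyl member, 20.2 kcal/mol, are about the same. Over all twelve, the calculation finds a range of 1.8 kcal/mol between the lowest and the highest value of the barrier in electronic energy above the reactant at its lowest located minimum at ωB97M-V/def2-TZVP//B3LYP-D3(BJ)/def2-SVP in the gas phase in the series.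

What else can you look at? Start with the new bond: how far has it come at the saddle point? For that question, the bond orders are of Wiberg's kind, in the IAO basis, at B3LYP-D3(BJ)/def2-SVP. Across the series, the transition state is early in all twelve members. Take two members with different linking atoms: N4-N9 stands at 38% of its change in bond order at the transition state of the methoxycarbonyloxy member, and N4-N9 stands at 36% of its change in bond order at the transition state of the tert-butyl member. The optimised structures have N4-N9 at 1.96 Å at the transition state of the methoxycarbonyloxy member and N4-N9 at 1.99 Å at the transition state of the tert-butyl member. And the two oxygen-bound groups from the pair above? In the calculation, N4-N9 stands at 37% of its change in bond order at the transition state of the ethoxy member, and N4-N9 stands at 37% of its change in bond order at the transition state of the isopropoxy member. Their saddle points have N4-N9 at 1.97 Å at the transition state of the ethoxy member and N4-N9 at 1.97 Å at the transition state of the isopropoxy member.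

Now one other quantity, the reaction energy, which compares the azide with the fused ring. Stay with the same four members. The ring closure of the ethoxy azide comes with a reaction energy of -5.4 kcal/mol in electronic energy between the separate, relaxed molecules of the two sides at ωB97M-V/def2-TZVP//B3LYP-D3(BJ)/def2-SVP in the gas phase for the ethoxy member. Its isopropoxy partner comes with a reaction energy of -5.3 kcal/mol in electronic energy between the separate, relaxed molecules of the two sides at ωB97M-V/def2-TZVP//B3LYP-D3(BJ)/def2-SVP in the gas phase for the isopropoxy member. For the oxygen-bound group with the carbonyl in it, you find a reaction energy of -3.3 kcal/mol in electronic energy between the separate, relaxed molecules of the two sides at ωB97M-V/def2-TZVP//B3LYP-D3(BJ)/def2-SVP in the gas phase for the methoxycarbonyloxy member. The group on saturated carbon comes with a reaction energy of -5.8 kcal/mol in electronic energy between the separate, relaxed molecules of the two sides at ωB97M-V/def2-TZVP//B3LYP-D3(BJ)/def2-SVP in the gas phase for the tert-butyl member.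

Does this quantity run with the barrier over all twelve? Across the series the barrier in electronic energy above the reactant at its lowest located minimum at ωB97M-V/def2-TZVP//B3LYP-D3(BJ)/def2-SVP in the gas phase shows no usable straight-line relation with the reaction energy in electronic energy between the separate, relaxed molecules of the two sides at ωB97M-V/def2-TZVP//B3LYP-D3(BJ)/def2-SVP in the gas phase.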